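Let me start with the drawings. The azide is `O=S(=O)(c1ccccc1)[N:6]=[N+:8]=[N-:4]`. N6 carries the phenylsulfonyl group, N8 is the middle nitrogen, and N4 is the bare end of the chain. The aldehyde partner is `O=C[CH:1]=[CH2:2]`. C1 carries the formyl group and C2 is the methylene end.

So each molecule has one substituted end and one open end. Two ends can meet two ends in two ways, and I write both down. On the substituted carbon at substituted nitrogen path, N6-C1 and N4-C2 form: `O=S(=O)(c1ccccc1)[N:6]=[N+:8]=[N-:4].O=C[CH:1]=[CH2:2]>>O=C[C@@H:1]1[N:6](S(=O)(=O)c2ccccc2)[N:8]=[N:4][CH2:2]1`. On the substituted carbon at terminal nitrogen path, the partners swap, and N6-C2 and N4-C1 form: `O=S(=O)(c1ccccc1)[N:6]=[N+:8]=[N-:4].O=C[CH:1]=[CH2:2]>>O=C[C@H:1]1[N:4]=[N:8][N:6](S(=O)(=O)c2ccccc2)[CH2:2]1`.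

Each product holds a ring of five atoms. C1 keeps the formyl group and N6 keeps the sulfonyl group. In each product, C1-C2 drops to a single bond, and so does N6-N8. The two products differ in where the ring places its two substituents. In one, they stand on neighbouring ring atoms, N6 and C1. In the other, N6 is bonded to C2, and C1 is bonded to N4.

Now I need to know how high each path goes. Here I take up the reasoning of a forecaster who saw the structures and no numbers. The forecaster reasoned that the sulfonyl group would withdraw density from N6. The forecaster reasoned, mistakenly, that N4 would then be the nucleophilic end of the dipole; in an azide that end is the substituted nitrogen, N6. The forecaster thought that the formyl group would make C2 the electrophilic carbon. The forecaster expected that N4 would bond to C2 and that N6 would bond to C1. The forecaster argued that negative charge building at C1 would find an outlet in the carbonyl. From that mistaken view of N4, the forecaster expected that the other pairing would cross the polarities and that it would leave charge at C2 with no such outlet. The forecaster expected that the substituted carbon at substituted nitrogen path would have the lower barrier. It guessed a size for the gap as well.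

Unless something else is named, an energy here is an electronic energy at ωB97M-V/def2-TZVP on geometries from B3LYP-D3(BJ)/def2-SVP in the gas phase, and a barrier is counted from the separated molecules. The blind forecast that the substituted carbon at substituted nitrogen path would have the lower barrier does not hold: the barrier in electronic energy above the separated molecules at ωB97M-V/def2-TZVP//B3LYP-D3(BJ)/def2-SVP in the gas phase on the substituted carbon at substituted nitrogen path, 19.4 kcal/mol, is higher than that on the substituted carbon at terminal nitrogen path, 16.9 kcal/mol.

I set the two barriers side by side. The barrier in electronic energy above the separated molecules at ωB97M-V/def2-TZVP//B3LYP-D3(BJ)/def2-SVP in the gas phase of the substituted carbon at substituted nitrogen path lies 2.5 kcal/mol above that of the substituted carbon at terminal nitrogen path. On the size of the gap, the blind forecast of 2.0 kcal/mol for the gap by which the substituted carbon at substituted nitrogen path would lie below the other, both barriers taken in electronic energy above the separated molecules at ωB97M-V/def2-TZVP//B3LYP-D3(BJ)/def2-SVP in the gas phase, came out 4.5 kcal/mol too large. The substituted carbon at terminal nitrogen path is favoured over the substituted carbon at substituted nitrogen path, of the paths computed.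

Next I go to the transition states themselves. In both, the reacting atoms form a ring of five atoms, and the aldehyde partner is s-cis. One convention for what comes next: by bond order is meant the Wiberg bond order in the IAO basis, at B3LYP-D3(BJ)/def2-SVP.

I take the two forming bonds of each path in turn. N6-C1 at the transition state of the substituted carbon at substituted nitrogen path, 2.18 Å, is longer than N4-C2, 2.00 Å. Now the other pair. N4-C1 at the transition state of the substituted carbon at terminal nitrogen path, 2.29 Å, is longer than N6-C2, 2.00 Å.

Where on the path do these saddle points stand? The transition state is early in both paths. And how far have the forming bonds come? The two paths are about the same in the mean share of their change in bond order that the two forming bonds have made and the synchronicity, all at the transition state.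

I turn to the products now. The reaction energy in electronic energy between the separate, relaxed molecules of the two sides at ωB97M-V/def2-TZVP//B3LYP-D3(BJ)/def2-SVP in the gas phase on the substituted carbon at terminal nitrogen path, -26.8 kcal/mol, is lower than that on the substituted carbon at substituted nitrogen path, -24.6 kcal/mol.

I end with the barriers once more, on the same geometries. The barrier in electronic energy above the separated molecules at B3LYP-D3(BJ)/def2-SVP in the gas phase on the substituted carbon at substituted nitrogen path, 11.3 kcal/mol, is higher than that on the substituted carbon at terminal nitrogen path, 9.0 kcal/mol.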